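Here are the bonds to make and break in `COC(=O)O[c:8]1nc[cH:1][n:5][n:2]1.c1coc([C:9]#[CH:6])c1>>COC(=O)O[c:8]1nc[cH:1][c:9](-c2ccco2)[cH:6]1.[N:5]#[N:2]`: C8-C6 and C1-C9 form, C8-N2 and N5-C1 break. Read the left side with me. The triazine ring has six atoms and holds N2 and N5 as neighbours, with N2 bonded to C8 and N5 bonded to C1. The alkyne brings C9 and C6 joined by a triple bond, and C9 carries a five-membered ring with one oxygen. On the right side, C1, C9, C6 and C8 all stand in a new six-membered ring, the carbonate group is still on C8, and N2 and N5 have left as dinitrogen.

The step drawn here, read from left to right, is a Diels-Alder reaction of a triazine or pyridazine with an alkyne in which dinitrogen leaves in the same kinetic step. From the saddle point the path followed at this level leads down to the aromatic ring and dinitrogen and passes the bicyclic adduct's geometry without stopping at a minimum.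

So what is open? How high is the pass this step has to cross? And once you see that one saddle point carries several numbers, which kind of energy do you quote, and from which zero do you count?

Let us fix a convention: unless the sentence names something else, read every energy as electronic energy at ωB97M-V/def2-TZVP on geometries from B3LYP-D3(BJ)/def2-SVP in the gas phase and every barrier as measured from the separated molecules. Your reference value is a 23.0 kcal/mol barrier at ωB97M-V/def2-TZVP//B3LYP-D3(BJ)/def2-SVP in the gas phase, in electronic energy, above the separated molecules.

Now walk through the kinds of energy, one at a time. With zero-point energy you read a 23.5 kcal/mol barrier at ωB97M-V/def2-TZVP//B3LYP-D3(BJ)/def2-SVP in the gas phase, in electronic energy with zero-point energy, above the separated molecules. And in enthalpy? The saddle point stands at a 23.0 kcal/mol barrier at ωB97M-V/def2-TZVP//B3LYP-D3(BJ)/def2-SVP in the gas phase, in enthalpy, above the separated molecules. On to free energy, where the plain harmonic count gives a 36.8 kcal/mol barrier at ωB97M-V/def2-TZVP//B3LYP-D3(BJ)/def2-SVP in the gas phase, in free energy (harmonic, 1 atm), above the separated molecules.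

What about the soft vibrations? The treatment of low modes after Grimme gives each vibration an entropy between that of a harmonic oscillator and that of a free rotor, nearer the rotor the softer the vibration is, while zero-point energy and enthalpy stay harmonic. With that treatment you get a 37.7 kcal/mol barrier at ωB97M-V/def2-TZVP//B3LYP-D3(BJ)/def2-SVP in the gas phase, in free energy (low modes after Grimme, 1 atm), above the separated molecules. Next, take the other standard state, and you meet a 35.8 kcal/mol barrier at ωB97M-V/def2-TZVP//B3LYP-D3(BJ)/def2-SVP in the gas phase, in free energy (low modes after Grimme, 1 M), above the separated molecules. Its harmonic counterpart is a 34.9 kcal/mol barrier at ωB97M-V/def2-TZVP//B3LYP-D3(BJ)/def2-SVP in the gas phase, in free energy (harmonic, 1 M), above the separated molecules.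

Now the starting point of the count. Two partners offer two zeros. The saddle point stays the same one; only the zero moves. Counted from the complex, the calculation gives a 29.8 kcal/mol barrier at ωB97M-V/def2-TZVP//B3LYP-D3(BJ)/def2-SVP in the gas phase, in electronic energy, above the complex of the two partners. The free-energy value you just met, with its low modes and standard state, becomes a 30.9 kcal/mol barrier at ωB97M-V/def2-TZVP//B3LYP-D3(BJ)/def2-SVP in the gas phase, in free energy (low modes after Grimme, 1 M), above the complex of the two partners.

Where does the step lead? The path closes on a -95.2 kcal/mol reaction energy at B3LYP-D3(BJ)/def2-SVP in the gas phase, in electronic energy, between the minima at the two ends of the path. Its counterpart is a -99.6 kcal/mol reaction energy at ωB97M-V/def2-TZVP//B3LYP-D3(BJ)/def2-SVP in the gas phase, in electronic energy, between the minima at the two ends of the path.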